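The forecaster could see the drawn structures and the list of bonds that change, and it could see no number of the calculation. The step as drawn is `C/[CH:9]=[CH:7]/[CH:5]=[CH:3]/Cl.Clc1ccc(C[CH:2]=[O:6])cc1>>C[C@@H:9]1[CH:7]=[CH:5][C@H:3](Cl)[O:6][C@H:2]1Cc1ccc(Cl)cc1`. As drawn, from left to right, this step is a hetero-Diels-Alder reaction of a diene with a heterodienophile. Partner A is `C/[CH:9]=[CH:7]/[CH:5]=[CH:3]/Cl`, which bears C3, C5, C7 and C9, and partner B is `[O:6]=[CH:2]Cc1ccc(Cl)cc1`, which bears C2 and O6.

What do the drawings themselves say? Two bonds form, C9-C2 and C3-O6, and the product is a ring of six atoms that holds O6. C9 carries the methyl group, C3 carries the chlorine, C2 is the carbonyl carbon and O6 is its oxygen. C2-O6 drops to a single bond, C9-C7 and C5-C3 drop to single bonds, and C7-C5 rises to a double bond.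

What height should the barrier have? The forecaster reasoned that a carbonyl group with no Lewis acid would be a poor dienophile. It reasoned that the chlorine would deactivate the diene. The forecaster guessed its figure for the barrier from these two handicaps.

How far apart should the bonding atoms stand at the transition state? The forecaster assumed that the carbonyl carbon C2 would be electrophilic. It thought that the methyl group would make C9 more nucleophilic (probably a mistake, since a methyl there usually does that for the far end of the diene, C3), so that C9 should attack C2 first. The forecaster argued that the chlorine on C3 would lower the electron density there, and it expected the carbon-oxygen bond to form much later. The forecaster expected C9-C2 to have closed in at the saddle point and C3-O6 to stay long.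

What should the transition state look like as a whole? The forecaster reasoned that bond formation would be partial and would lag at oxygen. It expected the geometry to stay nearer the reactants than the ring. The forecaster concluded that the transition state would be early.

Is there a saddle point to speak of? The reacting atoms of the transition state form a ring of six atoms, and the approach is exo. The calculation locates it with a single imaginary frequency of 544i cm-1. C9-C2 makes up 63% of the stretching of the two forming bonds in the imaginary mode, and C3-O6 makes up 37% of the stretching of the two forming bonds in the imaginary mode.

How long is C9-C2 there? The optimised structure has C9-C2 measuring 2.04 Å at the transition state. The forecast of 2.25 Å for C9-C2 was 0.21 Å too long.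

Now the carbon-oxygen bond. The same structure has C3-O6 measuring 2.01 Å. The forecast of 2.75 Å for C3-O6 was 0.74 Å too long. The finished ring has C9-C2 measuring 1.53 Å at the product end of the path and C3-O6 measuring 1.37 Å.

Bond orders are Wiberg bond orders in the IAO basis and charges are IAO charges, at B3LYP-D3(BJ)/def2-SVP. How far have the bonds come by the saddle point? The bond order of C3-O6 at the transition state, 0.36, is smaller than that of C9-C2, 0.48. In the diene chain the structure has C9-C7 with a bond order of 1.36 at the transition state, C7-C5 with a bond order of 1.46 and C5-C3 with a bond order of 1.39. The carbonyl unit shows C2-O6 with a bond order of 1.41. C9-C2 stands at 49% of its change in bond order, and C3-O6 stands at 34% of its change in bond order. On average the two forming bonds stand at 42% of their change in bond order. The blind forecast that the transition state would be early does not hold: the saddle point is central.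

What does the climb cost? Unless the sentence names something else, read every energy as electronic energy at ωB97X-D/def2-TZVP on geometries from B3LYP-D3(BJ)/def2-SVP in the gas phase and every barrier as measured from the separated molecules. Across the whole step the calculation finds a -30.5 kcal/mol reaction energy in electronic energy between the separate, relaxed molecules of the two sides at ωB97X-D/def2-TZVP//B3LYP-D3(BJ)/def2-SVP in the gas phase. The climb itself splits into distortion and interaction. The 28.1 kcal/mol of electronic energy to distort partner A, the 16.5 kcal/mol of electronic energy to distort partner B and the electronic interaction energy of -26.5 kcal/mol between them add up to the barrier of 18.1 kcal/mol in electronic energy above the separated molecules at B3LYP-D3(BJ)/def2-SVP in the gas phase. The electronic distortion energy of partner B at B3LYP-D3(BJ)/def2-SVP in the gas phase, 16.5 kcal/mol, is smaller than that of partner A, 28.1 kcal/mol. For the final figure, the calculation arrives at a barrier that comes to 25.6 kcal/mol in electronic energy above the separated molecules at ωB97X-D/def2-TZVP//B3LYP-D3(BJ)/def2-SVP in the gas phase. The blind forecast of 32.0 kcal/mol for the barrier in electronic energy above the separated molecules at ωB97X-D/def2-TZVP//B3LYP-D3(BJ)/def2-SVP in the gas phase was 6.4 kcal/mol too high.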